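The first thought on seeing `CCC=[C:5]=[O:1].CC(C)(C)[CH:6]=[C:8]=O>>CC/C=[C:5]1/[O:1][C:8](=O)[C@H:6]1C(C)(C)C` would be that the carbon-oxygen double bond of one ketene should add across the carbon-carbon double bond of the other, head to tail. The step drawn here, read from left to right, is a [2+2] cycloaddition of two ketenes to a 4-alkylidene beta-lactone (the diketene type). Partner A is `CCC=[C:5]=[O:1]`, which bears O1 and C5, and partner B is `CC(C)(C)[CH:6]=[C:8]=O`, which bears C6 and C8. Two bonds form, C6-C5 and C8-O1. C5-O1 drops to a single bond, and C6-C8 drops to a single bond as well. The product is a four-membered ring of one oxygen and three carbons. In it C5 keeps a double bond to the carbon that bears the ethyl group, C6 carries the tert-butyl group, and C8 is the carbonyl carbon of the lactone.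

From these structures the forecaster reasoned that the whole cost would lie in bending two linear cumulenes into a ring. The forecaster argued that neither substituent would offer conjugative help. It expected the tert-butyl group on C6 to add to that cost, and the ethyl group would have to rotate into the geometry of the exocyclic alkene. The forecaster concluded that the barrier above the complex should carry the cost of the ring, since the partners would already have paid for meeting in the complex. For the bonds, the forecaster expected strong asynchrony. The forecaster reasoned that C6 should be the nucleophilic end of its cumulene and that C5 should be the electrophilic site of the other, so C6-C5 should lead. The forecaster pictured O1 reaching C8 later, as an enolate-like fragment would fold onto that carbonyl carbon. At the transition state C6-C5 should be fairly advanced, and C8-O1 should be noticeably longer and still loose. The forecaster concluded that the transition state would sit near the middle of the path, since one bond would be well along while the other would lag.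

The energy of the step comes next. Barriers are counted from the complex of the two partners; unless something else is named they are given in free energy (low modes after Grimme, 1 M), in the gas phase, at ωB97X-D/def2-SVP//B3LYP-D3(BJ)/def2-SVP. For the step as drawn, the calculation finds a barrier in free energy (low modes after Grimme, 1 M) above the complex of the two partners at ωB97X-D/def2-SVP//B3LYP-D3(BJ)/def2-SVP in the gas phase that comes to 32.1 kcal/mol. The blind forecast of 31.0 kcal/mol for the barrier in free energy (low modes after Grimme, 1 M) above the complex of the two partners at ωB97X-D/def2-SVP//B3LYP-D3(BJ)/def2-SVP in the gas phase was 1.1 kcal/mol too low, which counts as a hit. At the other end stands the ring, with a -24.6 kcal/mol reaction energy in free energy (low modes after Grimme, 1 M) between the minima at the two ends of the path at ωB97X-D/def2-SVP//B3LYP-D3(BJ)/def2-SVP in the gas phase. The path runs in one stage.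

The carbon-carbon contact comes out with C6-C5 measuring 1.52 Å at the product end of the path and C6-C5 measuring 2.01 Å at the transition state. The forecast of 2.05 Å for C6-C5 was 0.04 Å too long, which counts as a hit. For the carbon-oxygen contact, the computed structures have C8-O1 measuring 1.38 Å at the product end of the path and C8-O1 measuring 2.05 Å at the transition state. The forecast of 2.40 Å for C8-O1 was 0.35 Å too long.

The frontier orbitals of the partners enter here. The gap from the HOMO of partner A to the LUMO of partner B at B3LYP-D3(BJ)/def2-SVP, 5.3 eV, and the gap from the HOMO of partner B to the LUMO of partner A at B3LYP-D3(BJ)/def2-SVP, 5.2 eV, are about the same. By bond order is meant the Wiberg bond order in the IAO basis, by charge the IAO charge, at B3LYP-D3(BJ)/def2-SVP. Between the partners, partner B has given up 0.25 e of charge at the transition state, and partner A has taken up 0.25 e of charge at the transition state. The ring oxygen O1 carries -0.30 e on O1 at the reactant end of the path and -0.43 e on O1 at the transition state. The carbonyl carbon C8 carries 0.40 e on C8 at the reactant end of the path and 0.50 e on C8 at the transition state.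

The electrons of the bonds give the remaining measure of the saddle point. The two new bonds show a C6-C5 bond order of 0.43 and a C8-O1 bond order of 0.25. The two bonds drawn double in the partners show a C6-C8 bond order of 1.32 and a C5-O1 bond order of 1.50. C6-C5 stands at 44% of its change in bond order, and C8-O1 stands at 24% of its change in bond order. C6-C5 is further along than C8-O1 at the transition state. The two forming bonds have made 34% of their change in bond order on average at the transition state. The blind forecast that the transition state would be central does not hold: this is an early transition state.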